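Question: what does "the barrier" of the rearrangement `C[C@H:9]([O:7][CH:1]=[CH2:8])[CH:2]=[CH2:5]>>C/[CH:9]=[CH:2]/[CH2:5][CH2:8][CH:1]=[O:7]` stand for, and how high is it?

Start from the structure `C[C@H:9]([O:7][CH:1]=[CH2:8])[CH:2]=[CH2:5]`. O7 links two fragments. On one side it bears the vinyl group C1, C8. On the other side it bears C9, which also carries a methyl group and the vinyl group C2, C5. In the product `C/[CH:9]=[CH:2]/[CH2:5][CH2:8][CH:1]=[O:7]` the ends of the two fragments are joined, and O7 belongs to an aldehyde. C8-C5 forms and O7-C9 breaks. C1-O7 rises to a double bond, and C9-C2 rises to a double bond. C8-C1 drops to a single bond, and C2-C5 drops to a single bond. The reacting atoms form a ring of six atoms at the transition state, and its shape is a boat.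

The forecaster reasoned that the methyl group on C9 should make the carbon-oxygen bond somewhat easier to cleave. It expected the boat shape to cost extra energy over a chair, and it thought that the methyl group could keep this cost toward the bottom of the usual range. For the reaction energy the forecaster expected a clear release, since a carbon-carbon pi bond would be traded for a strong carbonyl and the new alkene would carry the methyl group.

Now an energy is needed, and its convention comes with it: energies are given in electronic energy at ωB97M-V/def2-TZVP//B3LYP-D3(BJ)/def2-SVP in the gas phase, unless something else is named, and a barrier is counted from the reactant at its lowest located minimum. The calculation gives a 35.8 kcal/mol barrier in electronic energy above the reactant at its lowest located minimum at ωB97M-V/def2-TZVP//B3LYP-D3(BJ)/def2-SVP in the gas phase. On the height, the blind forecast of 33.0 kcal/mol for the barrier in electronic energy above the reactant at its lowest located minimum at ωB97M-V/def2-TZVP//B3LYP-D3(BJ)/def2-SVP in the gas phase came out 2.8 kcal/mol too low. On the balance of the two sides, the blind forecast of -19.0 kcal/mol for the reaction energy in electronic energy between the separate, relaxed molecules of the two sides at ωB97M-V/def2-TZVP//B3LYP-D3(BJ)/def2-SVP in the gas phase came out 1.8 kcal/mol too low, which counts as a hit.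

The same saddle point can be quoted in other kinds of energy. With the vibrations at rest included, going from electronic energy to electronic energy with zero-point energy lowers the barrier by 1.6 kcal/mol. With the thermal terms, going from electronic energy to enthalpy lowers the barrier by 1.8 kcal/mol. One step on, going from electronic energy to free energy (harmonic, 1 atm) lowers the barrier by 1.1 kcal/mol. The standard state of a free energy for dissolved species is a fixed concentration of one mole per litre in place of a fixed gas pressure. With that state and the other treatment of the low modes, the calculation gives a 34.6 kcal/mol barrier in free energy (low modes after Grimme, 1 M) above the reactant at its lowest located minimum at ωB97M-V/def2-TZVP//B3LYP-D3(BJ)/def2-SVP in the gas phase.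

The starting point of the count remains. Counted from the end of the path itself, the calculation gives a 35.8 kcal/mol barrier in electronic energy above the minimum at the reactant end of the path at ωB97M-V/def2-TZVP//B3LYP-D3(BJ)/def2-SVP in the gas phase.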